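Start with what the forecaster could see: the two structures, the bonds that change, the level and the medium. What could it not see? Any number of the calculation, and for the next few minutes you sit in the same seat. Here is the reaction as drawn: `CC/[CH:5]=[N+:2](\C)[CH2-:3].C/[CH:7]=[CH:4]/CC#N>>CC[C@H:5]1[N:2](C)[CH2:3][C@H:7](C)[C@H:4]1CC#N`. As drawn, from left to right, this step is a 1,3-dipolar cycloaddition of an azomethine ylide to an alkene. Partner A is `[CH2-:3]/[N+:2](C)=[CH:5]/CC`, which bears N2, C3 and C5, and partner B is `C/[CH:7]=[CH:4]/CC#N`, which bears C4 and C7.

Read the drawing atom by atom with me. In partner A, N2 is drawn with a plus and carries a methyl group, C3 is a methylene end drawn with a minus, and C5 bears an ethyl group. In partner B, C7 bears a methyl group and C4 a cyanomethyl group. C5-C4 forms, C3-C7 forms, and a ring of five atoms closes through N2. C5-N2 drops to a single bond, and C4-C7 drops to a single bond.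

Now take the questions in the order you would ask them at the board. What should the barrier be? The forecaster reasoned that the ylide would be a strongly nucleophilic dipole because no electron-withdrawing group stabilized it. It reasoned that the alkene would be essentially unactivated because the cyano group stood one carbon removed from the double bond. Such a pair should react through an electronically mild transition state. The forecaster expected the barrier to come largely from lost translational and rotational freedom.

What about the lengths at the transition state? The forecaster expected C3-C7 to run ahead because C3 was an unsubstituted methylene end. It reasoned that C5-C4 would stay the longer distance because the ethyl group on C5 faced the cyanomethyl group on C4.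

And the look of the transition state? The forecaster reasoned that an unstabilized dipole in a strongly exergonic addition should reach it with bonds still long and little pyramidalization. It concluded that the transition state would be early.

Now open the calculation. Unless something else is named, an energy here is a free energy (low modes after Grimme, 1 M) at M06-2X/def2-TZVP on geometries from B3LYP-D3(BJ)/def2-SVP in the gas phase and a barrier is counted from the separated molecules. Is there a genuine saddle point to talk about? The transition state carries a single imaginary frequency of 222i cm-1. How high is the climb to it? The calculation gives a barrier of 10.7 kcal/mol above the separated molecules, in free energy (low modes after Grimme, 1 M) at M06-2X/def2-TZVP//B3LYP-D3(BJ)/def2-SVP in the gas phase. The blind forecast of 18.0 kcal/mol for the barrier in free energy (low modes after Grimme, 1 M) above the separated molecules at M06-2X/def2-TZVP//B3LYP-D3(BJ)/def2-SVP in the gas phase lies 7.3 kcal/mol over the calculated value. For the whole step you then have a reaction energy that comes to -55.2 kcal/mol between the separate, relaxed molecules of the two sides, in free energy (low modes after Grimme, 1 M) at M06-2X/def2-TZVP//B3LYP-D3(BJ)/def2-SVP in the gas phase.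

On to the distances, one new bond at a time. Begin with the bond on the methylene end, where the calculation has C3-C7 measuring 2.49 Å at the transition state. The forecast of 2.20 Å for C3-C7 is 0.29 Å shorter than the calculated value. Turn to the other new bond, and the optimised structure shows C5-C4 measuring 2.59 Å. The forecast of 2.35 Å for C5-C4 is 0.24 Å shorter than the calculated value. Against those distances stand C5-C4 measuring 1.58 Å at the product end of the path and C3-C7 measuring 1.55 Å. What is the motion across the saddle doing? C3-C7 makes up 63% of the stretching of the two forming bonds in the imaginary mode, and C5-C4 makes up 37% of the stretching of the two forming bonds in the imaginary mode.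

Next, the electrons. Where do the frontier levels sit? Partner A has the HOMO of partner A at -4.0 eV at B3LYP-D3(BJ)/def2-SVP and the LUMO of partner A at 0.0 eV at B3LYP-D3(BJ)/def2-SVP. Partner B has the HOMO of partner B at -7.2 eV at B3LYP-D3(BJ)/def2-SVP and the LUMO of partner B at 0.1 eV at B3LYP-D3(BJ)/def2-SVP. Which pairing of the two is the closer one? The gap from the HOMO of partner B to the LUMO of partner A at B3LYP-D3(BJ)/def2-SVP, 7.2 eV, is larger than the gap from the HOMO of partner A to the LUMO of partner B at B3LYP-D3(BJ)/def2-SVP, 4.0 eV. Before you follow any charge or bond order, fix the terms. By bond order is meant the Wiberg bond order in the IAO basis, by charge the IAO charge, at B3LYP-D3(BJ)/def2-SVP. Does charge cross between the partners? Partner A has given up 0.14 e of charge at the transition state, and partner B has taken up 0.14 e of charge at the transition state.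

Last, ask how far the bonds have travelled. What about the framework bonds? At the transition state you find a bond order of 1.34 for C5-N2 at the transition state, a bond order of 1.67 for C4-C7 and a bond order of 1.33 for C3-N2. The two new bonds show a bond order of 0.20 for C5-C4 and a bond order of 0.24 for C3-C7. C5-C4 has made 20% of its change in bond order, and C3-C7 has made 23% of its change in bond order. On average the two forming bonds stand at 22% of their change in bond order. The blind forecast that the transition state would be early holds: the transition state is early.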